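What happens in this step, and what margin do I keep on its barrier for a further step of the same class?

Start with the reaction as drawn, and with what sits at its reacting atoms: `CS(=O)(=O)[CH-:2][N+:6](C)(C)[CH2:8][CH:4]=[CH2:7]>>CS(=O)(=O)[C@H:2]([CH2:7][CH:4]=[CH2:8])[N:6](C)C`.

As drawn, from left to right, this step is a [2,3]-sigmatropic rearrangement of an allylic sulfonium or ammonium ylide.

In the reactant, C2 is the carbanion carbon of the ylide. It carries the negative charge and bears a methylsulfonyl group and one hydrogen, and it is bonded to N6. N6 is the ammonium nitrogen, with the positive charge. Besides C2, it bears two methyl groups and an allyl group. That allyl group is a chain of three carbons: C8 is the methylene bonded to N6, C4 is the middle carbon with one hydrogen, and C7 is the terminal methylene, joined to C4 by the double bond.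

The product is `[CH2:8]=[CH:4][CH2:7][C@H:2]([N:6](C)C)S(C)(=O)=O`. Here C7-C2 forms and C8-N6 breaks. C7-C4 drops to a single bond, and C4-C8 rises to a double bond, which makes C8 the new terminal methylene. C2 now bears C7 and has lost its charge, and N6 is a neutral dimethylamino nitrogen on C2.

The class here is one where one molecule passes through the saddle point; the barriers stand above the reactant at its lowest located minimum, and B3LYP-D3(BJ)/def2-SVP, gas phase, supplied energies, geometries and harmonic frequencies. A barrier with zero-point energy is the electronic barrier plus the change in the energy that vibrations retain at absolute zero. The electronic barrier of this step, 10.5 kcal/mol, becomes 8.7 kcal/mol with zero-point energy: the correction amounts to -1.8 kcal/mol. Counted over 67 of the class's steps, the correction has a median of -0.9 kcal/mol; the middle four fifths reach from -1.5 kcal/mol to -0.6 kcal/mol; the step told here lies under that range. Taking 0.9 kcal/mol off the electronic barrier of each of these steps gave the one with zero-point energy to within 0.6 kcal/mol in at least four cases in five: the margin to keep. For this step the median correction gives 9.6 kcal/mol, the computed barrier 8.7 kcal/mol: a gap of 0.9 kcal/mol, outside the margin.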